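How far along its path does the saddle point of the step `C[Si:1](C)(C)[C@@H:7]1[CH:5]=[CH:4][C:9](C2CC2)=[CH:6]1>>C[Si:1](C)(C)[C@H:5]1[CH:7]=[CH:6][C:9](C2CC2)=[CH:4]1` lie, and where does that position stand among the steps of its class? Si1-C5 has to form and Si1-C7 has to break, and these are the only two bonds to silicon that change.

The step drawn here, read from left to right, is a [1,5]-sigmatropic shift of a silyl group around a cyclopentadiene ring.

The reactant `C[Si:1](C)(C)[C@@H:7]1[CH:5]=[CH:4][C:9](C2CC2)=[CH:6]1` has a five-membered carbon ring, which reads round as C7, C5, C4, C9, C6 and back to C7. C7 is the one saturated ring carbon. It carries a hydrogen and the trimethylsilyl group, whose silicon, Si1, also bears three methyl groups that stay in place throughout. The two ring double bonds lie between C5 and C4 and between C9 and C6. C5, the carbon that receives the silicon, is a direct neighbour of C7 and carries a hydrogen of its own. C4 and C6 each carry a hydrogen as well. C9 carries a cyclopropyl group; its ring neighbours are C4 and C6, so it is bonded directly to neither C5 nor C7.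

In the product `C[Si:1](C)(C)[C@H:5]1[CH:7]=[CH:6][C:9](C2CC2)=[CH:4]1`, the trimethylsilyl group stands on C5, which is now the saturated ring carbon and keeps its hydrogen. C7 keeps its hydrogen too and is now an alkene carbon. Four ring bonds change along with the shift of the silicon. C7-C6 rises to a double bond, and C4-C9 rises to a double bond. C5-C4 drops to a single bond, and C9-C6 drops to a single bond. C5 and C7 stay joined by a single bond on both sides of the arrow, and the cyclopropyl group stays on C9. Read without the labels, the two drawn structures have the same connectivity and differ in the configuration at the saturated ring carbon, so reactant and product are drawn as mirror images.

How far have Si1-C5 and Si1-C7 come at the saddle point, and how high does the path climb to reach it?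

A bond's progress is the share made of its change in Wiberg bond order from end to end of the path; the energies, electronic, in the gas phase, at B3LYP-D3(BJ)/def2-SVP, count from the minimum at the reactant end of the path. 15.2 kcal/mol is the barrier, -0.5 kcal/mol the reaction energy. At the saddle point Si1-C5 measures 2.21 Å (bond order 0.38) and Si1-C7 measures 2.20 Å (bond order 0.39). 49%: so far, on the mean, the two forming and breaking bonds have come at the saddle point; over 152 steps of the class, computed alike, the median is 51%, and the middle eight tenths run from 49% to 54%: this step lies at the lower edge of that span, within a point of its end. Cut in two at their median reaction energy, +1.4 kcal/mol, these steps part so: the half with the lower reaction energies has its saddle points at a median of 50%, the other half at 52%: in this class the bonds have come less far at the saddle points of the steps with the lower reaction energies; this step is of the half with the lower reaction energies. Three classes computed alike, in the order of their median reaction energies, each with that median and with the median of how far the bonds have come at its saddle points: 120 steps of the kind an epoxidation of an alkene by a peracid (the Prilezhaev reaction): -52.6 kcal/mol, 28%; 162 steps of the kind a [3,3]-sigmatropic rearrangement of an allylic cyanate or thiocyanate to an isocyanate or isothiocyanate: -29.8 kcal/mol, 38%; this step's own class, 152 steps: +1.4 kcal/mol, 51%. In this step's class the bonds have come within 3 points of the class's median in eight of ten or more of the steps: so much to allow for on a next step of the class; less far the lower that next step's reaction energy.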